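What happens when these two molecules react, `Fc1ccc([C:8]#[N+:5][CH2-:4])cc1.N#CC[CH:1]=[CH2:7]>>N#CC[C@@H:1]1[C:8](c2ccc(F)cc2)=[N:5][CH2:4][CH2:7]1`, how high is the barrier, and what does the transition state look like?

The forecaster pictured the molecule with C4, N5 and C8 as a strongly nucleophilic dipole and expected its negative charge to gather on the methylene carbon C4.

The step drawn here, read from left to right, is a 1,3-dipolar cycloaddition of a nitrile ylide to an alkene. Partner A is `[CH2-:4][N+:5]#[C:8]c1ccc(F)cc1`, which bears C4, N5 and C8, and partner B is `[CH2:7]=[CH:1]CC#N`, which bears C1 and C7.

Take the drawing atom by atom, as anyone can with a pencil. C4 is a methylene carbon joined to N5, N5 is joined to C8, and C8 carries the fluorophenyl ring. In partner B, C1 and C7 are the two carbons of the double bond, and C7 is the terminal one. C1 carries a methylene group, and that group carries the cyano group. On the product side, C8-C1 and C4-C7 are new bonds, C1-C7 drops to a single bond and N5-C8 drops from a triple to a double bond. The product holds a ring of five atoms.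

Now for the reasoning from those structures alone. The forecaster reasoned that the alkene would be essentially unactivated because the cyano group could withdraw only weakly from one methylene away. Such a pairing should have a low electronic barrier, but bringing two molecules together should add a large entropic cost. The fluorophenyl group on C8 was expected to damp the nucleophilicity of the dipole and to nudge the barrier up. The forecaster inferred its free-energy barrier from those terms.

The geometry came next. The forecaster expected C4-C7 to be the shorter forming bond at the transition state, since it would link what the forecaster took for the most nucleophilic end of the dipole to the terminal alkene carbon, though that premise is probably mistaken: in a nitrile ylide of this kind the more nucleophilic end is usually the aryl-bearing carbon C8. C8-C1 was expected to stay the longer one, since it would join the aryl-bearing carbon to the substituted alkene carbon. The forecaster argued that forming two bonds and a ring from a high-energy dipole would be strongly exergonic, and it concluded that the transition state would come early on the path.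

Now let us turn to the calculation, and begin with the geometry. The saddle point has a single imaginary frequency of 321i cm-1, and the path runs in one stage.

Look at the aryl-bearing end of the dipole, where the optimised structure has C8-C1 at 2.43 Å at the transition state. The forecast of 2.60 Å for C8-C1 is 0.17 Å longer than the calculated value.

Then go to the methylene end, where the structure shows C4-C7 at 2.46 Å. The forecast of 2.20 Å for C4-C7 is 0.26 Å shorter than the calculated value.

For scale, set beside these C8-C1 at 1.53 Å at the product end of the path and C4-C7 at 1.55 Å.

Distances are one measure, and bond orders give us another. The bond orders are of Wiberg's kind, in the IAO basis and the charges are IAO charges, at B3LYP-D3(BJ)/def2-SVP. The saddle point carries a bond order of 0.23 for C8-C1 at the transition state and a bond order of 0.25 for C4-C7. Beside them stand a bond order of 1.69 for C1-C7 and a bond order of 1.46 for C4-N5. Counted on the forming bonds, C8-C1 has made 24% of its change in bond order, and C4-C7 has made 25% of its change in bond order. On average the two forming bonds stand at 25% of their change in bond order, with a synchronicity of 0.97 at the transition state. The blind forecast that the transition state would be early holds: this is an early transition state.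

You may also ask about the electrons. The two possible pairings of frontier orbitals can be set side by side: the gap from the HOMO of partner A to the LUMO of partner B at B3LYP-D3(BJ)/def2-SVP, 5.3 eV, is smaller than the gap from the HOMO of partner B to the LUMO of partner A at B3LYP-D3(BJ)/def2-SVP, 6.1 eV. Charge passes between the molecules as well. Partner A has given up 0.13 e of charge at the transition state, and partner B has taken up 0.13 e of charge at the transition state.

That leaves the energies, which I have kept for the end. Energies are given in free energy (harmonic, 1 M) at ωB97M-V/def2-TZVP//B3LYP-D3(BJ)/def2-SVP in the gas phase and a barrier is counted from the separated molecules, unless something else is named. For the step as a whole, the calculation arrives at a reaction energy of -60.1 kcal/mol between the separate, relaxed molecules of the two sides, in free energy (harmonic, 1 M) at ωB97M-V/def2-TZVP//B3LYP-D3(BJ)/def2-SVP in the gas phase.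

Now the barrier itself, which we can read with several methods on the same geometries. One set of structures, the saddle point and the minima on both sides as optimised at B3LYP-D3(BJ)/def2-SVP, gives a barrier in free energy (harmonic, 1 M) above the separated molecules in the gas phase of 12.0 kcal/mol at B3LYP-D3(BJ)/def2-SVP, 10.6 kcal/mol at B3LYP-D3(BJ)/6-31G(d), 13.7 kcal/mol at B3LYP-D3(BJ)/def2-TZVP, 12.4 kcal/mol at PBE0-D3(BJ)/def2-TZVP and 15.2 kcal/mol at ωB97M-V/def2-TZVP. The blind forecast of 23.0 kcal/mol for the barrier in free energy (harmonic, 1 M) above the separated molecules at ωB97M-V/def2-TZVP//B3LYP-D3(BJ)/def2-SVP in the gas phase lies 7.8 kcal/mol over the calculated value.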